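`C[C@@H:8]1[N:2]=[N:5][CH2:7][CH:6]=[C:3]1C(F)(F)F`

C8-N2 and C7-N5 are the two bonds that break in `C[C@@H:8]1[N:2]=[N:5][CH2:7][CH:6]=[C:3]1C(F)(F)F>>C/[CH:8]=[C:3](\C(F)(F)F)[CH:6]=[CH2:7].[N:2]#[N:5]`.

As drawn, from left to right, this step is a retro-Diels-Alder loss of dinitrogen from a 3,6-dihydropyridazine to a diene.

What is the molecule on the left? It is `C[C@@H]1N=NCC=C1C(F)(F)F`, a single six-membered ring that holds two adjacent nitrogens joined by a double bond and, across the ring from them, one carbon-carbon double bond.

What stands on the right? There are two molecules: the open-chain diene `C=C/C(=C/C)C(F)(F)F` and dinitrogen, `N#N`.

Which bonds are new on the product side? No pair of atoms that is unbonded on the left is bonded on the right. The new bonds are multiple bonds between atoms that are already joined. C8-C3 rises to a double bond, C6-C7 rises to a double bond, and N5-N2 rises to a triple bond. C3-C6 drops to a single bond, the link between the two double bonds of the diene.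

What sits at the reacting atoms? A methyl group sits on C8, the stereocentre of the ring, and the trifluoromethyl group sits on C3. C7 is the methylene end of the diene. The stereocentre at C8 is gone on the right, where the methyl group and the trifluoromethyl group stand on the same side of the C8-C3 double bond as drawn.

The class is one in which one molecule becomes two; energies, geometries and harmonic frequencies alike come from B3LYP-D3(BJ)/def2-SVP, gas phase; both reaction energies are differences between the separate, relaxed molecules of the two sides, product side less reactant side. This step's reaction energy is -28.1 kcal/mol in electronic energy and -32.5 kcal/mol with zero-point energy: a correction of -4.4 kcal/mol. Every vibration keeps some energy even at absolute zero, its zero-point energy; where one molecule splits, some of its vibrations turn into translation and rotation of the two parts, which takes from the product side's zero-point energy. Whatever the class, over 8,144 computed steps in which one molecule becomes two, the largest with 24 non-hydrogen atoms, -3.8 kcal/mol is the median correction, and from -5.0 kcal/mol to -2.4 kcal/mol lie four in five; without a class to go by, the estimate is the electronic reaction energy less 3.8 kcal/mol, give or take 1.4 kcal/mol. In this one class 345 steps are counted: median correction -4.0 kcal/mol, four fifths of them between -4.3 kcal/mol and -3.7 kcal/mol; this step's own correction lies under that range. The reaction energy with zero-point energy of a further step of this class is estimated by its electronic reaction energy less 4.0 kcal/mol, the margin being 0.3 kcal/mol, as far as that range reaches from the median; such a margin covers the correction alone and says nothing of how accurate either reaction energy is. On this step the coarser rule gives -31.9 kcal/mol against -32.5 kcal/mol computed: 0.6 kcal/mol apart, inside the coarser rule's margin of 1.4 kcal/mol. Worked with the class's median, -28.1 kcal/mol less 4.0 kcal/mol comes to -32.1 kcal/mol, 0.4 kcal/mol from the computed -32.5 kcal/mol, outside the class's margin of 0.3 kcal/mol; the nearer estimate is the class's. On the same geometries the more reliable ωB97M-V/def2-TZVP gives this step an electronic reaction energy of -33.2 kcal/mol.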